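Three bonds are at stake in `FC(F)C[C:3]#[CH:5].C1CO[BH:4]O1>>FC(F)C/[CH:3]=[CH:5]/[B:4]1OCCO1`: C5-B4 and C3-H4 form, and B4-H4 breaks. As drawn, from left to right, this step is a hydroboration of an alkyne by a free monomeric borane, boron and hydrogen adding to one side over four centres. Reading the drawing as a synthetic chemist, I see a terminal alkyne: C5 is the end carbon and still carries its own hydrogen, while C3 carries a methylene that leads on to the difluoromethyl group. The other partner is a five-membered ring of boron, two oxygens and two carbons, with one hydrogen on the boron. In the product, boron sits on C5 and the former H4 on C3, and the carbon-carbon link between them is drawn double instead of triple.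

When I plan a reaction I want one number for its barrier, yet one saddle point can be quoted in several ways, all of them correct. Three plain questions come up. How high is the climb? Where does the count start? How much does the answer move when the method changes?

Start with the terms: the setting, unless another is named: electronic energy, ωB97M-V/def2-TZVP//B3LYP-D3(BJ)/def2-SVP, the gas phase, with a barrier measured from the separated molecules. The calculation arrives at a 34.3 kcal/mol barrier at ωB97M-V/def2-TZVP//B3LYP-D3(BJ)/def2-SVP in the gas phase, in electronic energy, above the separated molecules.

That zero is the one I think of when two reagents go into a pot as separate molecules. The path itself starts somewhere else: the alkyne and the borane sit in a complex, a minimum at the reactant end, and that minimum is a starting point of its own. That second zero brings a 40.2 kcal/mol barrier at ωB97M-V/def2-TZVP//B3LYP-D3(BJ)/def2-SVP in the gas phase, in electronic energy, above the complex of the two partners.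

The method that optimised the structures has its own figure for the distance between these two starting points. Counted from the complex of the two partners the barrier in electronic energy at B3LYP-D3(BJ)/def2-SVP in the gas phase is 8.8 kcal/mol higher than counted from the separated molecules. The depth of the complex is no sharp number here: in a double-zeta basis close partners borrow each other's basis functions, and that lowers both the complex and the transition state by a few kcal/mol against the separated molecules.

Does the choice of method move the number as well? One set of structures, the saddle point and the minima on both sides as optimised at B3LYP-D3(BJ)/def2-SVP, gives a barrier in electronic energy above the separated molecules in the gas phase of 32.3 kcal/mol at B3LYP-D3(BJ)/def2-SVP, 37.2 kcal/mol at B3LYP-D3(BJ)/def2-TZVP, 25.8 kcal/mol at PBE0-D3(BJ)/def2-SVP, 34.8 kcal/mol at ωB97X-D/def2-TZVP and 34.3 kcal/mol at ωB97M-V/def2-TZVP. I line each one up against the method that made the geometries. Taking the pairs in turn, from B3LYP-D3(BJ)/def2-SVP to B3LYP-D3(BJ)/def2-TZVP//B3LYP-D3(BJ)/def2-SVP the barrier, counted from the separated molecules, rises by 4.9 kcal/mol; both barriers are in electronic energy in the gas phase. Next in line, from B3LYP-D3(BJ)/def2-SVP to PBE0-D3(BJ)/def2-SVP//B3LYP-D3(BJ)/def2-SVP the barrier, counted from the separated molecules, falls by 6.5 kcal/mol; both barriers are in electronic energy in the gas phase. The third pair completes the set: from B3LYP-D3(BJ)/def2-SVP to ωB97X-D/def2-TZVP//B3LYP-D3(BJ)/def2-SVP the barrier, counted from the separated molecules, rises by 2.5 kcal/mol; both barriers are in electronic energy in the gas phase.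

Where does all this lead? The path ends at `FC(F)C/C=C/B1OCCO1`. The step shows a reaction energy of -44.3 kcal/mol at B3LYP-D3(BJ)/def2-SVP in the gas phase, in electronic energy, between the minima at the two ends of the path. The calculation gives a reaction energy of -43.7 kcal/mol at ωB97M-V/def2-TZVP//B3LYP-D3(BJ)/def2-SVP in the gas phase, in electronic energy, between the minima at the two ends of the path.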